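`O=C(C(F)(F)F)[C@H:7]1[CH:3]=[N:8][CH2:9]1`

What must be known at the outset is which bonds have to change: C7-C9, C7-C3, N8-C9 and C3-N8, in `O=C(C(F)(F)F)[C@H:7]1[CH:3]=[N:8][CH2:9]1>>O=C(C(F)(F)F)/[CH:7]=[CH:3]\[N:8]=[CH2:9]`. Read the two sides with care. C7-C9 breaks, and the four-membered ring opens with it. C7-C3 rises to a double bond, N8-C9 rises to a double bond, and C3-N8 drops to a single bond. The carbonyl carbon bearing the trifluoromethyl group stands on C7 on both sides. As drawn, from left to right, this step is a four-electron ring opening of a 1-azetine.

Where do the energies of this step come from? The saddle point and the minima on both sides were optimised at B3LYP-D3(BJ)/def2-SVP, and at the saddle point the carbonyl group on C7 is s-trans to the forming C7-C3 double bond. Every other level here is a single point on those geometries. Two things remain open, and neither can be read off the drawn structures. How high is this saddle point? And how much of the answer belongs to the level that is asked? What follows is electronic energy at B3LYP-D3(BJ)/def2-SVP in the gas phase wherever nothing else is named, with each barrier counted from the reactant at its lowest located minimum.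

Begin with the shifts, one level at a time. What does B3LYP/def2-SVP do to the barrier? In electronic energy in the gas phase, the change from B3LYP-D3(BJ)/def2-SVP to B3LYP/def2-SVP//B3LYP-D3(BJ)/def2-SVP raises the barrier, counted from the reactant at its lowest located minimum, by 1.2 kcal/mol. And B3LYP-D3(BJ)/def2-TZVP, on the same geometries? In electronic energy in the gas phase, the change from B3LYP-D3(BJ)/def2-SVP to B3LYP-D3(BJ)/def2-TZVP//B3LYP-D3(BJ)/def2-SVP moves the barrier, counted from the reactant at its lowest located minimum, by 0.8 kcal/mol, which counts as about the same. What of PBE0-D3(BJ)/def2-TZVP? In electronic energy in the gas phase, the change from B3LYP-D3(BJ)/def2-SVP to PBE0-D3(BJ)/def2-TZVP//B3LYP-D3(BJ)/def2-SVP raises the barrier, counted from the reactant at its lowest located minimum, by 3.0 kcal/mol. And the next one? In electronic energy in the gas phase, the change from B3LYP-D3(BJ)/def2-SVP to ωB97X-D/6-311+G(d,p)//B3LYP-D3(BJ)/def2-SVP raises the barrier, counted from the reactant at its lowest located minimum, by 5.8 kcal/mol. And the last one? In electronic energy in the gas phase, the change from B3LYP-D3(BJ)/def2-SVP to ωB97X-D/def2-SVP//B3LYP-D3(BJ)/def2-SVP raises the barrier, counted from the reactant at its lowest located minimum, by 6.7 kcal/mol.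

A shift still leaves the height itself to be asked. How high is the saddle point at each level, with the geometry's own level at the head of the list? With the saddle point and the minima on both sides kept as optimised at B3LYP-D3(BJ)/def2-SVP, the barrier in electronic energy above the reactant at its lowest located minimum in the gas phase comes to 28.6 kcal/mol at B3LYP-D3(BJ)/def2-SVP, 29.8 kcal/mol at B3LYP/def2-SVP, 27.8 kcal/mol at B3LYP-D3(BJ)/def2-TZVP, 31.6 kcal/mol at PBE0-D3(BJ)/def2-TZVP, 34.4 kcal/mol at ωB97X-D/6-311+G(d,p) and 35.3 kcal/mol at ωB97X-D/def2-SVP.

A sceptic also wants to know what lies on the far side of the saddle point. The open chain `C=N/C=C\C(=O)C(F)(F)F` has to be weighed against the four-membered ring of `O=C([C@H]1C=NC1)C(F)(F)F`. The calculation gives a reaction energy of -9.7 kcal/mol in electronic energy between the separate, relaxed molecules of the two sides at B3LYP-D3(BJ)/def2-SVP in the gas phase. Beside it stands a reaction energy of -9.3 kcal/mol in electronic energy between the separate, relaxed molecules of the two sides at B3LYP/def2-SVP//B3LYP-D3(BJ)/def2-SVP in the gas phase. Then comes a reaction energy of -10.4 kcal/mol in electronic energy between the separate, relaxed molecules of the two sides at B3LYP-D3(BJ)/def2-TZVP//B3LYP-D3(BJ)/def2-SVP in the gas phase. Next stands a reaction energy of -3.9 kcal/mol in electronic energy between the separate, relaxed molecules of the two sides at PBE0-D3(BJ)/def2-TZVP//B3LYP-D3(BJ)/def2-SVP in the gas phase. The same geometries also yield a reaction energy of -2.9 kcal/mol in electronic energy between the separate, relaxed molecules of the two sides at ωB97X-D/6-311+G(d,p)//B3LYP-D3(BJ)/def2-SVP in the gas phase. Closing the set is a reaction energy of -3.0 kcal/mol in electronic energy between the separate, relaxed molecules of the two sides at ωB97X-D/def2-SVP//B3LYP-D3(BJ)/def2-SVP in the gas phase.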